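The bonds to be made and broken can be read straight off the drawn reaction: `C[N-:8][N+:2]#[C:5]C(F)(F)F.OC[C:3]#[CH:7]>>C[n:8]1[n:2][c:5](C(F)(F)F)[c:3](CO)[cH:7]1`. As drawn, from left to right, this step is a 1,3-dipolar cycloaddition of a nitrile imine to an alkyne. Two bonds have to be made, C5-C3 and N8-C7, and no bond on the drawing breaks outright. The nitrile imine is `C[N-:8][N+:2]#[C:5]C(F)(F)F`, a chain of three reacting atoms: N8, N2 and C5. N8 carries the methyl group and a formal negative charge. N2 stands in the middle with a formal positive charge, joined to N8 by a bond drawn single and to C5 by a bond drawn triple. C5 carries the trifluoromethyl group and has no hydrogen. The alkyne is `[CH:7]#[C:3]CO`, a small alcohol with a triple bond at its end. C7 is the terminal alkyne carbon and bears a hydrogen. C3 is the inner alkyne carbon and bears the hydroxymethyl group, a methylene carrying the hydroxyl. The labels fix which end meets which: C5 of the nitrile imine bonds to C3, the alkyne carbon with the hydroxymethyl group, and N8 bonds to C7, the alkyne carbon with the hydrogen. The methyl, trifluoromethyl and hydroxyl groups have no bond that changes. At the saddle point the reacting atoms C5, N2, N8, C7 and C3 form a ring of five atoms. The product `C[n:8]1[cH:7][c:3](CO)[c:5](C(F)(F)F)[n:2]1` is a pyrazole, a new five-membered ring closed by C5-C3 and N8-C7, in which C5-N2 and C3-C7 are no longer drawn triple but stand as ring bonds. N8 now bears the methyl group inside the ring, and no atom of the product carries a formal charge as drawn.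

B3LYP-D3(BJ)/def2-SVP for energies, geometries and harmonic frequencies alike, ideal gases at 298.15 K and 1 atm each; in this class two molecules meet at the saddle point, and barriers count from the separated molecules. The Gibbs free energy of activation is the electronic barrier plus the changes in zero-point energy and thermal enthalpy, plus the entropy term, which is minus the temperature times the change in entropy. This reaction's barrier: 2.5 kcal/mol in electronic energy, 16.4 kcal/mol in free energy; the correction is +13.9 kcal/mol. The entropy term alone comes to +13.5 kcal/mol: at the saddle point two molecules move as one unit, and free motion has turned into vibration. Over 108 counted reactions of the class: a median of +12.3 kcal/mol, +11.3 kcal/mol to +13.9 kcal/mol for four in five; here it lies at the upper end of that range. What to try on a further reaction of the class: add 12.3 kcal/mol, allow a margin of 1.6 kcal/mol; at least four cases in five stayed inside that. For this reaction the sum is 14.8 kcal/mol, the computed barrier 16.4 kcal/mol: a gap of 1.6 kcal/mol, inside the margin.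

How often such an estimate holds was counted on some computed cases of the class; for further cases it may hold less often.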